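`O=[S:1]1CCC1.Clc1ccc([C:8](=[O:4])[O:6][OH:7])cc1`

How high is the barrier of this step, and how much does that number depend on the level of theory?

Start with the two molecules. The first is a four-membered ring of one sulfur and three carbons, and its sulfur, S1, bears one oxygen besides its two ring carbons. In the second, C8 carries a para-chlorophenyl ring and a doubly bonded O4. C8 also has a single bond to O6, O6 is joined to O7, and O7 bears H7. Here is the step as drawn: `O=[S:1]1CCC1.Clc1ccc([C:8](=[O:4])[O:6][OH:7])cc1>>O=[S:1]1(=[O:7])CCC1.Clc1ccc([C:8]([OH:4])=[O:6])cc1`. As drawn, from left to right, this step is an oxidation of a sulfoxide to a sulfone by a peracid. Reading the two sides against each other, S1-O7 forms and H7-O4 forms, while O7-H7 breaks and O7-O6 breaks. In the drawing, O6-C8 rises to a double bond and C8-O4 drops to a single bond.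

The saddle point and the minima on both sides were optimised at B3LYP-D3(BJ)/def2-SVP, and every other level here is a single point on those geometries. Two questions are open. What does each of the other levels do to the barrier, set against the geometry's own level? And what barrier stands at each level? What follows is electronic energy at B3LYP-D3(BJ)/def2-SVP in the gas phase wherever nothing else is named, with each barrier counted from the separated molecules.

We take the shifts one functional after another, and within each functional one basis set after another. For the first functional, going from B3LYP-D3(BJ)/def2-SVP to M06-2X/6-311+G(d,p)//B3LYP-D3(BJ)/def2-SVP, in electronic energy in the gas phase, raises the barrier, counted from the separated molecules, by 14.4 kcal/mol. With the second basis set of that same functional, going from B3LYP-D3(BJ)/def2-SVP to M06-2X/def2-TZVP//B3LYP-D3(BJ)/def2-SVP, in electronic energy in the gas phase, raises the barrier, counted from the separated molecules, by 15.6 kcal/mol. Now the next functional, again with two basis sets. In the calculation, going from B3LYP-D3(BJ)/def2-SVP to PBE0-D3(BJ)/def2-SVP//B3LYP-D3(BJ)/def2-SVP, in electronic energy in the gas phase, raises the barrier, counted from the separated molecules, by 3.4 kcal/mol. On its second basis set, going from B3LYP-D3(BJ)/def2-SVP to PBE0-D3(BJ)/def2-TZVP//B3LYP-D3(BJ)/def2-SVP, in electronic energy in the gas phase, raises the barrier, counted from the separated molecules, by 4.8 kcal/mol. One level remains, and there going from B3LYP-D3(BJ)/def2-SVP to ωB97M-V/def2-TZVP//B3LYP-D3(BJ)/def2-SVP, in electronic energy in the gas phase, raises the barrier, counted from the separated molecules, by 11.9 kcal/mol.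

Now the barriers themselves, in the same order, opening with the geometry's own level: on the geometries optimised at B3LYP-D3(BJ)/def2-SVP, the saddle point's and those of the minima on both sides, the barrier in electronic energy above the separated molecules in the gas phase comes to 5.2 kcal/mol at B3LYP-D3(BJ)/def2-SVP, 19.6 kcal/mol at M06-2X/6-311+G(d,p), 20.8 kcal/mol at M06-2X/def2-TZVP, 8.6 kcal/mol at PBE0-D3(BJ)/def2-SVP, 10.0 kcal/mol at PBE0-D3(BJ)/def2-TZVP and 17.1 kcal/mol at ωB97M-V/def2-TZVP.

What about the reaction as a whole, from one side of the drawing to the other? Keeping the same order of levels, the calculation opens with a reaction energy of -51.5 kcal/mol in electronic energy between the separate, relaxed molecules of the two sides at B3LYP-D3(BJ)/def2-SVP in the gas phase. Next comes a reaction energy of -55.1 kcal/mol in electronic energy between the separate, relaxed molecules of the two sides at M06-2X/6-311+G(d,p)//B3LYP-D3(BJ)/def2-SVP in the gas phase, and then a reaction energy of -68.7 kcal/mol in electronic energy between the separate, relaxed molecules of the two sides at M06-2X/def2-TZVP//B3LYP-D3(BJ)/def2-SVP in the gas phase. The next functional brings a reaction energy of -55.4 kcal/mol in electronic energy between the separate, relaxed molecules of the two sides at PBE0-D3(BJ)/def2-SVP//B3LYP-D3(BJ)/def2-SVP in the gas phase, and then a reaction energy of -70.5 kcal/mol in electronic energy between the separate, relaxed molecules of the two sides at PBE0-D3(BJ)/def2-TZVP//B3LYP-D3(BJ)/def2-SVP in the gas phase. The remaining level has a reaction energy of -69.8 kcal/mol in electronic energy between the separate, relaxed molecules of the two sides at ωB97M-V/def2-TZVP//B3LYP-D3(BJ)/def2-SVP in the gas phase.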